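Let us start with what stands on the board. The reactant is `[H]/N=[CH:4]/[C:2](N)(N)[CH:8]=O`. C2 is a saturated carbon with four partners: two amino groups, the imine carbon C4 and the formyl carbon C8. C4 is doubly bonded to a nitrogen that bears a hydrogen, and it carries H4. C8 is doubly bonded to oxygen and has a hydrogen of its own. On the product side we draw `N=[C:4]=[C:2](N)N` and `O=[CH2:8]`.

Reading the two sides against each other gives us the bookkeeping. C4-H4 breaks. C8-H4 forms. C2-C8 breaks, and that sets the formyl carbon free as part of a small molecule. C2-C4 rises to a double bond, so C4 ends up doubly bonded on both sides. The reacting atoms C4, C2, C8 and H4 make a ring of four atoms at the transition state.

What would one say with only these drawings in hand? The forecaster reasoned that a hydrogen passing between two carbons across such a small ring should be costly. It reasoned further that the two amino groups on C2 should help, since positive character growing on C2 could be spread over both nitrogens. The forecaster expected the carbon-carbon cleavage to run in front of the hydrogen shift for that reason. The saddle point was expected to be late. The forecaster pictured two phases through a single saddle, a loosening of the bond to the formyl carbon and then the migration of the hydrogen. Weighing the cost of the ring against the help of the amino groups, it guessed a barrier that would be eased by that help.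

Now we walk along the computed path, and we need two conventions for it. For the energies, what follows is electronic energy at B3LYP-D3(BJ)/def2-SVP in the gas phase wherever nothing else is named, with each barrier counted from the minimum at the reactant end of the path. For the bonds, bond orders are Wiberg bond orders in the IAO basis.

We begin at the reactant end and look at where H4 stands between its two carbons, and at the bond from C2 to the formyl carbon: 1% into the stretch of the path in which the bonds change, the electronic energy at B3LYP-D3(BJ)/def2-SVP in the gas phase stands at 36.2 kcal/mol above the minimum at the reactant end of the path; C8-H4 is 1.84 Å long (bond order 0.06), C4-H4 is 1.14 Å long (0.85), C2-C8 is 1.59 Å long (0.88).

Where on this stretch is the top? In the calculation, the transition state comes at 34% of the stretch of the path in which the bonds change. The climb to it is a barrier in electronic energy above the minimum at the reactant end of the path at B3LYP-D3(BJ)/def2-SVP in the gas phase that comes to 76.5 kcal/mol. On the same geometries, the second functional gives a barrier in electronic energy above the minimum at the reactant end of the path at ωB97M-V/def2-TZVP//B3LYP-D3(BJ)/def2-SVP in the gas phase that comes to 81.8 kcal/mol. On the height, then, the blind forecast of 52.0 kcal/mol for the barrier in electronic energy above the minimum at the reactant end of the path at B3LYP-D3(BJ)/def2-SVP in the gas phase came out 24.5 kcal/mol too low. The blind forecast that the transition state would be late does not hold: judged by how far the bond changes have come, the transition state is central.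

Past the top we ask the same three things again: who owns H4, and what is left between C2 and C8? Here, 51% into the stretch of the path in which the bonds change, the electronic energy at B3LYP-D3(BJ)/def2-SVP in the gas phase stands at 71.1 kcal/mol above the minimum at the reactant end of the path; C8-H4 is 1.15 Å long (bond order 0.87), C4-H4 is 2.18 Å long (0.02), C2-C8 is 1.74 Å long (0.62).

How do the two bonds to the hydrogen relate? The path shows that along the path C4-H4 and C8-H4 change together. The markers are these: C4-H4 is half changed at 19% of the stretch of the path in which the bonds change, and C8-H4 is half changed at 22% of that stretch. For the carbon-carbon bond, C2-C8 is half changed at 65% of that stretch. As to the sequence, the blind forecast that C2-C8 would change before C8-H4 along the path does not hold: along the path C8-H4 changes before C2-C8. That leaves the question of how the whole path is divided, and there the forecast that the path would run in two stages does not hold: along the path the bonds change in one stage.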